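`CS[C:1](=[S:2])[O:4][C@H:7](C(C)=O)[CH2:3]c1ccccc1`

An acetyl group and the oxygen O4 sit on C7, a phenyl group sits on the neighbouring carbon C3, and a methylthio group sits on C1. The reaction as drawn is `CS[C:1](=[S:2])[O:4][C@H:7](C(C)=O)[CH2:3]c1ccccc1>>CS[C:1]([SH:2])=[O:4].CC(=O)/[CH:7]=[CH:3]\c1ccccc1`. The step drawn here, read from left to right, is a Chugaev elimination.

What is the reactant? It is a methyl xanthate. C1 bears the methylthio group, a double bond to the sulfur S2 and a single bond to O4. C7 is a stereocentre with one hydrogen of its own, and it is joined by a single bond to C3. C3 is a methylene carbon, and H3 is one of its two hydrogens.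

Which bonds change? Two bonds break and one forms: the H3-C3 bond breaks, the C7-O4 bond breaks, and the new H3-S2 bond forms. Three further bonds change their order as drawn. C3-C7 rises to a double bond, O4-C1 rises to a double bond, and C1-S2 drops to a single bond. At the saddle point the reacting atoms S2, C1, O4, C7, C3 and H3 form a ring of six atoms.

What do the two products bear? In `CS[C:1](=[O:4])[SH:2]`, C1 now carries a carbonyl oxygen and a thiol sulfur beside the methylthio group. In `CC(=O)/[CH:7]=[CH:3]\c1ccccc1`, the new carbon-carbon double bond has the acetyl group on C7 and the phenyl group on C3, drawn cis to each other.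

The geometries come from B3LYP-D3(BJ)/def2-SVP; the barriers, electronic energies in the gas phase, count from the reactant at its lowest located minimum. Between M06-2X/def2-TZVP and ωB97M-V/def2-TZVP this step's barrier moves by -1.4 kcal/mol: from 52.4 kcal/mol to 51.0 kcal/mol. That move has a median of -1.6 kcal/mol in its class (73 steps computed alike) and runs from -2.0 kcal/mol to -1.1 kcal/mol in eight of ten: this step lies inside that span. For a next step of this class computed alike: add the class's median to the barrier at M06-2X/def2-TZVP and allow for 0.5 kcal/mol: in eight of ten or more of these steps the sum lay that near the barrier at ωB97M-V/def2-TZVP. On this step itself 52.4 kcal/mol with the median added gives 50.8 kcal/mol, 0.2 kcal/mol from the 51.0 kcal/mol at ωB97M-V/def2-TZVP: within that allowance; without the median added the miss is 1.4 kcal/mol; this step is one of the 73 steps counted.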